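In `O=C[C:1]1=[C:2](c2ccccc2)[CH2:5][O:9][C:8](=O)[CH2:7]1>>O=C[C:1]([C:2](c1ccccc1)=[CH2:5])=[CH2:7].O=[C:8]=[O:9]` the bonds C7-C8 and C5-O9 have to be broken, and double bonds have to be made at C7-C1, C2-C5 and O9-C8. As drawn, from left to right, this step is a retro-hetero-Diels-Alder loss of carbon dioxide from a 3,6-dihydro-2-pyranone to a diene. The reactant `O=C[C:1]1=[C:2](c2ccccc2)[CH2:5][O:9][C:8](=O)[CH2:7]1` contains a six-membered ring of five carbon atoms and one oxygen atom, and the ring runs C1, C2, C5, O9, C8, C7 and back to C1. C1 and C2 share the one carbon-carbon double bond of the ring. C1 bears a formyl group, and C2 bears a phenyl group. C5 and C7 are methylene carbons, each with two hydrogen atoms: C5 is bonded to C2 and to the ring oxygen O9, and C7 is bonded to C1 and to C8. C8 is the carbonyl carbon of the cyclic ester group; it bears an oxygen atom outside the ring by a double bond and is singly bonded to O9 and C7. C7-C8 breaks, and C5-O9 breaks. C7-C1 rises to a double bond, C2-C5 rises to a double bond, and O9-C8 rises to a double bond, while C1-C2 drops to a single bond. No two atoms that stand apart in the reactant become bonded, and no hydrogen atom changes its place. The formyl and phenyl groups keep all their bonds and stay on C1 and C2. What is new in the diene `[CH2:7]=[C:1](C=O)[C:2](=[CH2:5])c1ccccc1` is an open chain with two terminal methylene ends, C7 on C1 and C5 on C2. What is new in `O=[C:8]=[O:9]` is a free carbon C8 that bears two double-bonded oxygen atoms, O9 among them. Gas phase, electronic energies, barriers from the reactant at its lowest located minimum; the geometries come from B3LYP-D3(BJ)/def2-SVP. This step's barrier is 53.3 kcal/mol at M06-2X/def2-TZVP and 51.8 kcal/mol at ωB97M-V/def2-TZVP: it moves by -1.5 kcal/mol. Of its class 476 steps are computed alike: for them that move has a median of -1.4 kcal/mol, and eight of ten lie between -1.8 kcal/mol and -0.9 kcal/mol: this step lies inside that span. Add the class's median to a barrier at M06-2X/def2-TZVP: in eight of ten or more of these steps the sum lay within 0.5 kcal/mol of the barrier at ωB97M-V/def2-TZVP; on a next step of the class allow for as much. This step's own sum, 51.9 kcal/mol, misses its barrier at ωB97M-V/def2-TZVP by 0.1 kcal/mol: within the allowance.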